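Which bonds have to be made and broken in `[BH3-:6][NH3+:8].FC(F)(F)c1cccc(C[CH:5]=[O:4])c1>>[BH2:6][NH2:8].FC(F)(F)c1cccc(C[CH2:5][OH:4])c1`? Two bonds form, H8-O4 and H6-C5. Two bonds break, H8-N8 and B6-H6. The double bond C5-O4 drops to a single bond. All of this belongs to the same step.

What does the first molecule bring to these changes? It is ammonia borane, a boron atom B6 joined to a nitrogen atom N8, drawn with a formal negative charge on B6 and a formal positive charge on N8. B6 bears three hydrogens, and H6 is one of them. N8 bears three hydrogens as well, and H8 is one of them. So each end of this molecule gives up one hydrogen in the step.

What does the second molecule bring? It is an aldehyde. C5 bears one hydrogen, a double bond to O4 and a methylene group, and that methylene group leads to a benzene ring. The ring carries the trifluoromethyl group in the meta position to the methylene group. Every bond of the ring and of the trifluoromethyl group stays as drawn.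

Where does each hydrogen end up? H6 leaves B6 and ends on C5, and H8 leaves N8 and ends on O4. Boron thus gives its hydrogen to carbon, and nitrogen gives its hydrogen to oxygen. C5 now bears two hydrogens and O4 bears one, so the aldehyde has become a primary alcohol, with the methylene group and the ring in their old places.

What is left of the first molecule? B6 and N8 remain joined, each with two hydrogens, and the drawn product carries no formal charge on either atom. It is aminoborane, the second product beside the alcohol.

How high is the barrier of this step? Energies are electronic, at B3LYP-D3(BJ)/def2-SVP; the barrier is counted from the complex of the two partners; each number in a solvent rests on single points at the gas-phase geometries and is set against the gas phase; 0.5 kcal/mol or less counts as about the same. The calculation finds a barrier of 7.6 kcal/mol in the gas phase. For acetonitrile, the conductor-like model raises the barrier by 5.0 kcal/mol; SMD raises it by 6.7 kcal/mol. For toluene, the conductor-like model raises the barrier by 2.8 kcal/mol; SMD raises it by 3.1 kcal/mol. In the conductor-like model the barrier comes out 2.2 kcal/mol higher in acetonitrile than in toluene.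

Which atoms are the named ones? Charges are IAO charges. The named atoms are boron B6, nitrogen N8, the hydrogens H6 and H8, carbon C5 and oxygen O4; at them H8-O4 and H6-C5 form, H8-N8 and B6-H6 break, and C5-O4 drops to a single bond. The named atoms bear 0.11 e less charge, whatever its sign, at the transition state than at the reactant end of the path. Take 100 steps computed alike whose named atoms bear over 0.10 e less charge, signs aside, at the transition state: acetonitrile in the conductor-like model lowers the barrier in 31 of them, leaves it about the same in 36 and raises it in 33; this step is among the 33 with the higher barrier; in SMD acetonitrile raises this step's barrier.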